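Question: for the step `c1cc([N+]([O-])=O)ccc1OC(C[C@@H](C[CH:4]=[O:5])c1ccccc1)=O.[C:2]([C@H]1[N:10](CCC1)/[CH:11]=[CH:9]/C)(=O)[OH:8]>>c1c(OC(C[C@H](c2ccccc2)C[C@H:4]([OH:5])[C@@H:9](/[CH:11]=[N+:10]2\CCC[C@H]2[C:2]([O-:8])=O)C)=O)ccc(c1)[N+]([O-])=O`, how high does the barrier lie, and how long are the changing bonds at the saddle point?

The forecaster could see the structures, the bonds that change, the level and the medium, and it could see no number of the calculation.

The drawing shows an addition of a proline enamine to an aldehyde.

In the reactants, C4 and O5 make up the aldehyde group of the substrate. C9 and C11 make up the double bond of the propanal proline enamine, with N10 on C11, and H8 sits on O8 of the carboxylic acid. In the product, C4-C9 and O5-H8 are new bonds and H8-O8 is lost. C11-C9 turns into a single bond, N10-C11 becomes a double bond, and O5-C4 falls to a single bond. N10 bears a formal positive charge in the product and O8 a formal negative one.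

The forecaster pictured C9 attacking C4 in one cyclic transition state, with the acid delivering H8 from O8 to O5. The forecaster reasoned that charge separation must be offset by proton transfer. The forecaster expected the forming C4-C9 bond to be fairly advanced at the saddle point. It reasoned that the alkoxide character building up on O5 would be strongly basic. H8 should therefore be well along toward O5. For the energy, the forecaster assumed a low intrinsic electronic barrier. It expected a further free-energy cost for joining two molecules into one ordered cyclic structure. The forecaster reasoned that these two terms added up to its figure for the barrier.

Now the answer. The zero is the separate molecules, in gas-phase free energy (low modes after Grimme, at 298 K and 1 atm), unless noted. The structures and energies rest on a neural network potential, OrbMol v2.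

The overall balance of the step is a reaction energy of 7.9 kcal/mol, between the separated, relaxed molecules of both sides. The climb comes out as a barrier of 20.1 kcal/mol. The blind forecast of 18.0 kcal/mol for the barrier proved 2.1 kcal/mol too low. A single initial conformer stands behind the barrier.

Next comes the geometry, beginning with the new carbon-carbon bond. The saddle point has C4-C9 at 1.96 Å at the transition state. The guess of 2.00 Å for C4-C9 proved 0.04 Å too long. The product has C4-C9 at 1.56 Å at the product end.

The bond orders are Wiberg's, taken from GFN2-xTB. At the transition state, the new carbon-carbon contact carries a bond order of 0.44 for C4-C9 in the transition structure. On the enamine side, the same structure shows a bond order of 1.35 for C11-C9 and a bond order of 1.43 for N10-C11. The aldehyde group and the carboxyl group show a bond order of 1.42 for O5-C4 and a bond order of 1.26 for O8-C2.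

That leaves the atoms around H8. The reactant has H8-O8 of length 0.98 Å at the path's start, and the saddle point has H8-O8 at 1.05 Å in the transition state. The saddle point also carries a bond order of 0.64 for H8-O8 and a bond order of 0.20 for O5-H8. The product has O5-H8 of length 0.99 Å at the product end. At the saddle point, H8-O8 in the transition structure, 1.05 Å, is shorter than O5-H8, 1.43 Å. The blind forecast of 1.20 Å for O5-H8 at the saddle point came out 0.23 Å too short. The potential aims to copy ωB97M-V in def2-TZVPD. To match DFT on similar steps, the energy of the saddle point was lowered by three tenths of a kcal/mol.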